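`C1CO[B:9]([CH2:7][CH:3]=[CH2:6])O1.FC[CH:5]=[O:2]`

Two bonds have to form, C6-C5 and B9-O2, and one has to break, C7-B9. In the same step C3-C7 rises to a double bond, C6-C3 drops to a single bond and O2-C5 drops to a single bond. On the board we have `[CH2:6]=[CH:3][CH2:7][B:9]1OCCO1` and `[O:2]=[CH:5]CF` going to `[CH2:7]=[CH:3][CH2:6][C@H:5](CF)[O:2][B:9]1OCCO1`, with B9 bonded to C7 on the left and to O2 on the right. As drawn, from left to right, this step is an allylboration of an aldehyde. The reacting atoms C5, O2, B9, C7, C3 and C6 form a ring of six atoms at the transition state, and its shape is a chair.

How high is this saddle point? Which kind of energy do we quote it in, and from which starting point do we count it? How many different numbers can we honestly write beside it?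

We begin with one convention: energies are given in electronic energy at ωB97M-V/def2-TZVP//B3LYP-D3(BJ)/def2-SVP in the gas phase, unless something else is named, and a barrier is counted from the separated molecules. The calculation gives a barrier in electronic energy above the separated molecules at ωB97M-V/def2-TZVP//B3LYP-D3(BJ)/def2-SVP in the gas phase that comes to 3.5 kcal/mol.

Now we walk along the kinds of energy, keeping the separated molecules as our zero. Zero-point energy comes next, and we write a barrier in electronic energy with zero-point energy above the separated molecules at ωB97M-V/def2-TZVP//B3LYP-D3(BJ)/def2-SVP in the gas phase that comes to 5.9 kcal/mol. For enthalpy, the board carries a barrier in enthalpy above the separated molecules at ωB97M-V/def2-TZVP//B3LYP-D3(BJ)/def2-SVP in the gas phase that comes to 4.5 kcal/mol. We stop here to fix a term. The free energy of activation is the Gibbs energy of the saddle point, thermal terms included, minus that of the starting point. The calculation arrives at a barrier in free energy (harmonic, 1 atm) above the separated molecules at ωB97M-V/def2-TZVP//B3LYP-D3(BJ)/def2-SVP in the gas phase that comes to 21.3 kcal/mol. The treatment of the low modes is the next choice, and it gives a barrier in free energy (low modes after Grimme, 1 atm) above the separated molecules at ωB97M-V/def2-TZVP//B3LYP-D3(BJ)/def2-SVP in the gas phase that comes to 20.5 kcal/mol. The standard state is the other choice on this line, and here the computed result is a barrier in free energy (harmonic, 1 M) above the separated molecules at ωB97M-V/def2-TZVP//B3LYP-D3(BJ)/def2-SVP in the gas phase that comes to 19.4 kcal/mol. With both choices made, we have a barrier in free energy (low modes after Grimme, 1 M) above the separated molecules at ωB97M-V/def2-TZVP//B3LYP-D3(BJ)/def2-SVP in the gas phase that comes to 18.6 kcal/mol.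

Now the starting point. We turn to a second zero for the same saddle point, and the calculation reports a barrier in electronic energy above the complex of the two partners at ωB97M-V/def2-TZVP//B3LYP-D3(BJ)/def2-SVP in the gas phase that comes to 10.5 kcal/mol. In free energy, we write a barrier in free energy (harmonic, 1 atm) above the complex of the two partners at ωB97M-V/def2-TZVP//B3LYP-D3(BJ)/def2-SVP in the gas phase that comes to 15.3 kcal/mol. With the low modes after Grimme, the board carries a barrier in free energy (low modes after Grimme, 1 atm) above the complex of the two partners at ωB97M-V/def2-TZVP//B3LYP-D3(BJ)/def2-SVP in the gas phase that comes to 13.9 kcal/mol.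

How far apart do the two zeros lie? Counted from the complex of the two partners the barrier in electronic energy at B3LYP-D3(BJ)/def2-SVP in the gas phase is 10.2 kcal/mol higher than counted from the separated molecules. The depth of the complex is no sharp number here: in a double-zeta basis close partners borrow each other's basis functions, and that lowers both the complex and the transition state by a few kcal/mol against the separated molecules.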